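`O=[N+]([O-])c1cccc([N:6]=[N+:7]=[N-:1])c1.CO[C:9]#[CH:5]`

Which groups sit on the reacting atoms? On the azide, N6 carries a benzene ring that bears a nitro group, while N1 is the bare end of the chain running from N6 through N7. On the alkyne, C9 carries the methoxy group and C5 carries only a hydrogen. The reaction as drawn is `O=[N+]([O-])c1cccc([N:6]=[N+:7]=[N-:1])c1.CO[C:9]#[CH:5]>>CO[c:9]1[n:1][n:7][n:6](-c2cccc([N+](=O)[O-])c2)[cH:5]1`. The new bonds are N6-C5 and N1-C9.

As drawn, from left to right, this step is a 1,3-dipolar cycloaddition of an azide to an alkyne.

What would the structures lead one to expect? The forecaster reasoned that the methoxy group should raise the donor orbital of the alkyne. The nitro group should lower the acceptor orbital of the azide, and that narrower gap should reduce the barrier. The azide would still have to bend, and the forecaster judged that the step would remain intrinsically slow. For the energy of reaction, the forecaster reasoned that turning two pi bonds into two sigma bonds should make the step strongly exothermic. The gain of the triazole ring should add to that.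

How high is the barrier?

The setting, unless another is named: electronic energy, ωB97M-V/def2-TZVP//B3LYP-D3(BJ)/def2-SVP, the gas phase, with a barrier measured from the separated molecules.

The calculation places the saddle point at a barrier of 22.3 kcal/mol at ωB97M-V/def2-TZVP//B3LYP-D3(BJ)/def2-SVP in the gas phase, in electronic energy, above the separated molecules. The blind forecast of 22.0 kcal/mol for the barrier in electronic energy above the separated molecules at ωB97M-V/def2-TZVP//B3LYP-D3(BJ)/def2-SVP in the gas phase was 0.3 kcal/mol too low, which counts as a hit.

Which kinds of energy stand beside it? Zero-point energy brings a barrier of 22.9 kcal/mol at ωB97M-V/def2-TZVP//B3LYP-D3(BJ)/def2-SVP in the gas phase, in electronic energy with zero-point energy, above the separated molecules. Enthalpy comes to a barrier of 22.6 kcal/mol at ωB97M-V/def2-TZVP//B3LYP-D3(BJ)/def2-SVP in the gas phase, in enthalpy, above the separated molecules. Free energy gives a barrier of 34.3 kcal/mol at ωB97M-V/def2-TZVP//B3LYP-D3(BJ)/def2-SVP in the gas phase, in free energy (harmonic, 1 atm), above the separated molecules. Treating the low modes after Grimme yields a barrier of 35.8 kcal/mol at ωB97M-V/def2-TZVP//B3LYP-D3(BJ)/def2-SVP in the gas phase, in free energy (low modes after Grimme, 1 atm), above the separated molecules.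

One choice remains within free energy. A standard state names the reference to which a free energy refers, and for dissolved species this is a fixed molar concentration of each species in place of a fixed gas pressure. The harmonic treatment then stands at a barrier of 32.4 kcal/mol at ωB97M-V/def2-TZVP//B3LYP-D3(BJ)/def2-SVP in the gas phase, in free energy (harmonic, 1 M), above the separated molecules. The low-mode treatment stands at a barrier of 33.9 kcal/mol at ωB97M-V/def2-TZVP//B3LYP-D3(BJ)/def2-SVP in the gas phase, in free energy (low modes after Grimme, 1 M), above the separated molecules.

From where is the barrier counted? The two molecules can meet in a complex on the way to the saddle point, and the count can start there or from the separated molecules. Counted from the complex of the two partners the barrier in electronic energy at B3LYP-D3(BJ)/def2-SVP in the gas phase is 7.1 kcal/mol higher than counted from the separated molecules. The depth of the complex is no sharp number here: in a double-zeta basis close partners borrow each other's basis functions, and that lowers both the complex and the transition state by a few kcal/mol against the separated molecules. The next question is what the complex gives as a zero in the setting named at the start.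

That zero yields a barrier of 27.3 kcal/mol at ωB97M-V/def2-TZVP//B3LYP-D3(BJ)/def2-SVP in the gas phase, in electronic energy, above the complex of the two partners. In free energy it yields a barrier of 28.4 kcal/mol at ωB97M-V/def2-TZVP//B3LYP-D3(BJ)/def2-SVP in the gas phase, in free energy (harmonic, 1 atm), above the complex of the two partners.

Where does the step lead? The path has a reaction energy of -73.7 kcal/mol at ωB97M-V/def2-TZVP//B3LYP-D3(BJ)/def2-SVP in the gas phase, in electronic energy, between the minima at the two ends of the path. The same path also has a reaction energy of -71.1 kcal/mol at B3LYP-D3(BJ)/def2-SVP in the gas phase, in electronic energy, between the minima at the two ends of the path. The two sides have a reaction energy of -79.3 kcal/mol at ωB97M-V/def2-TZVP//B3LYP-D3(BJ)/def2-SVP in the gas phase, in electronic energy, between the separate, relaxed molecules of the two sides. The blind forecast of -62.0 kcal/mol for the reaction energy in electronic energy between the separate, relaxed molecules of the two sides at ωB97M-V/def2-TZVP//B3LYP-D3(BJ)/def2-SVP in the gas phase was 17.3 kcal/mol too high.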